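What can be read from the drawings before any energy is trusted? In `CC(=O)[C:8]#[N+:3][O-:2]` the carbon C8 carries an acetyl group on one side and is triply bonded to N3 on the other; N3 bears a formal positive charge and its neighbour O2 a formal negative one. In `CCS[CH:1]=[CH2:6]` the carbon C1 carries the ethylthio group, while C6 is an unsubstituted methylene end. The product `CCS[C@@H:1]1[O:2][N:3]=[C:8](C(C)=O)[CH2:6]1` is a five-membered ring as drawn.

Which bonds have to change to get there? C8-C6 forms and O2-C1 forms, so the oxygen ends up on the carbon that holds sulfur and the acetyl-bearing carbon ends up on the methylene end. C8-N3 drops to a double bond, and C6-C1 drops to a single bond. At the saddle point the reacting atoms form a ring of five atoms.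

How high is that saddle point, and how does the answer depend on the level that is asked? A convention has to be fixed before any number means anything: unless something else is named, an energy here is an electronic energy at B3LYP-D3(BJ)/def2-SVP in the gas phase, and a barrier is counted from the separated molecules. All structures were optimised at B3LYP-D3(BJ)/def2-SVP; every other level is a single point on those structures.

What does the geometry's own level say? The calculation finds a barrier in electronic energy above the separated molecules at B3LYP-D3(BJ)/def2-SVP in the gas phase that comes to 1.6 kcal/mol. The other side of the step lies at a reaction energy in electronic energy between the separate, relaxed molecules of the two sides at B3LYP-D3(BJ)/def2-SVP in the gas phase that comes to -48.3 kcal/mol.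

Now keep the name before the slash and exchange the basis set. One single point yields a barrier in electronic energy above the separated molecules at B3LYP-D3(BJ)/6-31G(d)//B3LYP-D3(BJ)/def2-SVP in the gas phase that comes to 0.3 kcal/mol. As for the shift, set against B3LYP-D3(BJ)/def2-SVP, B3LYP-D3(BJ)/6-31G(d)//B3LYP-D3(BJ)/def2-SVP lowers the barrier, counted from the separated molecules, by 1.3 kcal/mol, both in electronic energy in the gas phase. The next basis set returns a barrier in electronic energy above the separated molecules at B3LYP-D3(BJ)/def2-TZVP//B3LYP-D3(BJ)/def2-SVP in the gas phase that comes to 3.7 kcal/mol. Here set against B3LYP-D3(BJ)/def2-SVP, B3LYP-D3(BJ)/def2-TZVP//B3LYP-D3(BJ)/def2-SVP raises the barrier, counted from the separated molecules, by 2.1 kcal/mol, both in electronic energy in the gas phase.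

What do the two remaining levels give on the same structures? The first of them comes out with a barrier in electronic energy above the separated molecules at M06-2X/6-31G(d)//B3LYP-D3(BJ)/def2-SVP in the gas phase that comes to 5.3 kcal/mol. Against the reference, set against B3LYP-D3(BJ)/def2-SVP, M06-2X/6-31G(d)//B3LYP-D3(BJ)/def2-SVP raises the barrier, counted from the separated molecules, by 3.7 kcal/mol, both in electronic energy in the gas phase. The second has a barrier in electronic energy above the separated molecules at M06-2X/def2-TZVP//B3LYP-D3(BJ)/def2-SVP in the gas phase that comes to 8.2 kcal/mol, beside a reaction energy in electronic energy between the separate, relaxed molecules of the two sides at M06-2X/def2-TZVP//B3LYP-D3(BJ)/def2-SVP in the gas phase that comes to -51.4 kcal/mol. For this level, set against B3LYP-D3(BJ)/def2-SVP, M06-2X/def2-TZVP//B3LYP-D3(BJ)/def2-SVP raises the barrier, counted from the separated molecules, by 6.6 kcal/mol, both in electronic energy in the gas phase.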